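The bond to be made in `CC[C:4](=[O:9])[CH-:8][N+:1]#[C:3]c1ccccc1OC>>CC[c:4]1[o:9][c:3](-c2ccccc2OC)[n:1][cH:8]1` is C3-O9, and no bond between these atoms is lost altogether. As drawn, from left to right, this step is a ring closure of a C-acyl nitrile ylide to an oxazole. The reactant, `CC[C:4](=[O:9])[CH-:8][N+:1]#[C:3]c1ccccc1OC`, holds an open chain of five atoms: O9 is double-bonded to C4, C4 is bonded to C8, C8 to N1, and N1 to C3 by a triple bond. Formal charges stand on two neighbouring atoms, the negative one on C8 and the positive one on N1. C4 carries an ethyl group, C8 carries one hydrogen, and C3 carries a phenyl ring with a methoxy group ortho to the point of attachment. Neither C3 nor C4 bears a hydrogen. O9 and C3 are the two ends of the chain. The product, `CC[c:4]1[cH:8][n:1][c:3](-c2ccccc2OC)[o:9]1`, is a neutral five-membered ring made of these same five atoms. In that ring, C3 stands between O9 and N1, and C4 and C8 are the neighbouring pair of carbons. In a Kekulé drawing of the ring, C4-O9 drops to a single bond, C8-C4 rises to a double bond, and C3-N1 drops from a triple to a double bond. The formal charges on C8 and N1 are absent from the drawing of the product. The geometries are those optimised in the gas phase, and a solvent model enters by single-point energies on them; the barriers told here are electronic energies, all at B3LYP-D3(BJ)/def2-SVP; a barrier is counted from the reactant at its lowest located minimum. For this step the calculation gives a barrier of 1.2 kcal/mol in the gas phase and of 2.1 kcal/mol in a conductor-like polarizable continuum model of toluene, and the shift is +0.9 kcal/mol. With 38 steps of this class counted, a median shift of +0.6 kcal/mol is found, and a span of +0.3 kcal/mol to +0.9 kcal/mol for eight of ten; this step is one of the counted; it lies at the upper edge of that span. Where a further step of this class comes in, add 0.6 kcal/mol to its barrier in the gas phase to estimate the one in the conductor-like model of toluene, the margin being 0.3 kcal/mol (so far does the span reach from its median); that margin is on the change of medium alone. This step's barrier by the rule is 1.2 kcal/mol plus 0.6 kcal/mol, which is 1.8 kcal/mol; the calculation in the conductor-like model of toluene gives 2.1 kcal/mol, so that 0.3 kcal/mol lies between the two, inside the margin; the barrier in the gas phase, left as it is, lies 0.9 kcal/mol from the value computed in the conductor-like model of toluene.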